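Reading the groups off `O=[C:1]=[CH:9]Cl.CC(C(C)C)=[C:2]=[O:6]>>C/C(C(C)C)=[C:2]1/[C@H:9](Cl)[C:1](=O)[O:6]1`: C9 carries a chlorine and a hydrogen and is double-bonded to C1, and C1 has a second double bond to its own oxygen. In the other molecule, C2 is double-bonded to O6 on one side and, on the other, to an unlabelled carbon that bears a methyl group and an isopropyl group.

As drawn, from left to right, this step is a [2+2] cycloaddition of two ketenes to a 4-alkylidene beta-lactone (the diketene type).

Both molecules are ketenes, each with a central carbon holding two double bonds: C1 in the chlorinated ketene, C2 in the dialkyl ketene. Neither molecule has a ring or a formal charge. The chlorinated ketene supplies its carbon-carbon double bond, between C9 and C1, and its oxygen on C1 stays a carbonyl oxygen. The dialkyl ketene supplies its carbon-oxygen double bond, between C2 and O6, and its double bond to the methyl- and isopropyl-bearing carbon stays as drawn. Two bonds form: C9-C2 forms between the chlorine-bearing carbon and the central carbon of the dialkyl ketene, and C1-O6 forms between the central carbon of the chlorinated ketene and the oxygen of the dialkyl ketene. C9-C1 drops to a single bond, and C2-O6 drops to a single bond. No bond breaks outright, so all four atoms stay attached to their old neighbours. The new ring in the product has four atoms, C2, C9, C1 and O6. C9 now bears chlorine, hydrogen and two ring carbons and is drawn with one configuration; C1 is a ring carbonyl carbon, O6 the ring oxygen joining it to C2, and C2 keeps its exocyclic double bond, drawn with one geometry.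

Counted from the separated molecules; in this class two molecules meet at the saddle point; all at B3LYP-D3(BJ)/def2-SVP in the gas phase, the geometries and harmonic frequencies too. The energy that vibrations keep at absolute zero, the zero-point energy, differs between starting point and saddle point: that difference is added. In electronic energy 16.8 kcal/mol, with zero-point energy 17.8 kcal/mol: this reaction's correction comes to +1.0 kcal/mol. Four in five of 272 counted reactions of the class show a correction from +0.8 kcal/mol to +1.9 kcal/mol, median +1.3 kcal/mol. A margin of 0.6 kcal/mol around the electronic barrier plus 1.3 kcal/mol took in at least four in five of these reactions: keep it for a further reaction. 16.8 kcal/mol plus 1.3 kcal/mol makes 18.1 kcal/mol; computed: 17.8 kcal/mol; the gap, 0.3 kcal/mol, lies inside the margin.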